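`CO[C:3]1=[C:6](O[Si](C)(C)C)[CH2:7][N:2]=[N:9][CH2:1]1`

C7-N2 and C1-N9 have to break. The reaction as drawn is `CO[C:3]1=[C:6](O[Si](C)(C)C)[CH2:7][N:2]=[N:9][CH2:1]1>>CO[C:3]([C:6](O[Si](C)(C)C)=[CH2:7])=[CH2:1].[N:2]#[N:9]`. As drawn, from left to right, this step is a retro-Diels-Alder loss of dinitrogen from a 3,6-dihydropyridazine to a diene.

The reactant `CO[C:3]1=[C:6](O[Si](C)(C)C)[CH2:7][N:2]=[N:9][CH2:1]1` is a single six-membered ring of four carbons and two nitrogens. Going round it, the atoms run C3, C6, C7, N2, N9, C1, and C1 closes back onto C3. The ring holds two double bonds: C6-C3 between two carbons and N9-N2 between the two nitrogens. C3 carries a methoxy group through its oxygen, and C6 carries a trimethylsilyloxy group in the same way, with three methyl groups on the silicon. Each end of the carbon-carbon double bond therefore bears one oxygen substituent. C7 and C1 are methylene carbons, each with two hydrogens. C7 links C6 to N2, and C1 links C3 to N9. Neither nitrogen carries anything beyond its two ring neighbours.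

C7-N2 breaks and C1-N9 breaks, which opens the ring in two places and releases the two nitrogens as a molecule of their own. N9-N2 rises to a triple bond, giving `N#N`. C7-C6 rises to a double bond, C3-C1 rises to a double bond, and C6-C3 drops to a single bond. The other product, `[CH2:1]=[C:3](OC)[C:6](=[CH2:7])O[Si](C)(C)C`, is an open chain with no ring left: its two new double bonds end in the methylene carbons C7 and C1, and the methoxy and trimethylsilyloxy groups stand on the two inner carbons of the diene.

Counted from the reactant at its lowest located minimum: electronic energies, gas phase, geometries from B3LYP-D3(BJ)/def2-SVP throughout. This step's barrier is 10.3 kcal/mol at B3LYP-D3(BJ)/def2-SVP and 8.9 kcal/mol at B3LYP-D3(BJ)/def2-TZVP: it moves by -1.4 kcal/mol. For that change the class's median is -1.7 kcal/mol over 326 steps computed alike; eight of ten lie between -2.0 kcal/mol and -1.2 kcal/mol; this step lies inside that span. What to allow for on a next step of this class computed alike: 0.5 kcal/mol around the barrier at B3LYP-D3(BJ)/def2-SVP with the class's median added, as in eight of ten or more of these steps. For this step too the sum came within the allowance: 8.6 kcal/mol, 0.3 kcal/mol from its barrier at B3LYP-D3(BJ)/def2-TZVP.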